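`Fc1ccc([C:4]#[N+:2][CH2-:7])cc1.Fc1ccc([C:9]#[CH:8])cc1>>Fc1ccc([C:4]2=[N:2][CH2:7][C:9](c3ccc(F)cc3)=[CH:8]2)cc1`

`Fc1ccc([C:4]#[N+:2][CH2-:7])cc1.c1ccc([C:9]#[CH:8])nc1>>Fc1ccc([C:4]2=[N:2][CH2:7][C:9](c3ccccn3)=[CH:8]2)cc1`

The pair shown is made of two reactions of a single class: from left to right as drawn, a 1,3-dipolar cycloaddition of a nitrile ylide to an alkyne each time.

Same in both: the left-hand side has the nitrile ylide `[CH2-:7][N+:2]#[C:4]c1ccc(F)cc1`, with a 4-fluorophenyl group on C4, C4 triple-bonded to N2, and N2 bonded to the methylene carbon C7. As drawn, N2 carries a positive charge and C7 a negative one. Its partner is a terminal alkyne, with C8 at the open end and C9 carrying the group that varies: `C#Cc1ccc(F)cc1` in the 4-fluorophenyl member, `C#Cc1ccccn1` in the 2-pyridyl member.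

Each right-hand side is one molecule with a five-membered ring: `Fc1ccc([C:9]2=[CH:8][C:4](c3ccc(F)cc3)=[N:2][CH2:7]2)cc1` for the 4-fluorophenyl member, `Fc1ccc([C:4]2=[N:2][CH2:7][C:9](c3ccccn3)=[CH:8]2)cc1` for the 2-pyridyl member. The ring runs C4, N2, C7, C9, C8 and back to C4.

New on the right, for both members: C4-C8 forms and C7-C9 forms. As drawn, no bond breaks. C8-C9, triple on the left, is a double bond on the right. The carbon-nitrogen triple bond of the ylide is a double bond in the ring, and the formal charges are gone.

The one group that differs stands on C9, on both sides, directly on an atom that takes a new bond. In the 4-fluorophenyl member the fluorine is para to the ring carbon bonded to C9. In the 2-pyridyl member the ring nitrogen is next to the ring carbon bonded to C9.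

Neither the kind of energy nor the medium changes: each number is an electronic reaction energy in the gas phase; for both members the reaction energy is taken between the separate, relaxed molecules of the two sides, right-hand side less left-hand side; at neither level is a structure relaxed again: reactants and products stand as optimised at B3LYP-D3(BJ)/def2-SVP; two reaction energies within 1.0 kcal/mol of each other are too close to call; otherwise the more negative one is named as the lower.

At B3LYP-D3(BJ)/def2-SVP the reaction energy of the 4-fluorophenyl member is -94.3 kcal/mol and that of the 2-pyridyl member -98.1 kcal/mol; the difference comes to 3.8 kcal/mol, and the lower value belongs to the 2-pyridyl member.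

Taken at B3LYP-D3(BJ)/def2-TZVP, the reaction energy is -88.4 kcal/mol in the 4-fluorophenyl member's case and -91.7 kcal/mol in the 2-pyridyl member's, so that the 2-pyridyl member lies 3.3 kcal/mol lower.

On paper, the 2-pyridyl member's reaction forwards and the 4-fluorophenyl member's backwards add up to an exchange, whose energy is the 2-pyridyl member's reaction energy less the 4-fluorophenyl member's.

On going from B3LYP-D3(BJ)/def2-SVP to B3LYP-D3(BJ)/def2-TZVP the reaction energy of the 4-fluorophenyl member shifts by +5.9 kcal/mol, the one of the 2-pyridyl member by +6.4 kcal/mol; that takes the difference from -3.8 kcal/mol to -3.3 kcal/mol: a change of 0.5 kcal/mol.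

Within the class (175 counted pairs from 187 reactions), a pair's difference changes by a median of 0.3 kcal/mol, against 5.7 kcal/mol for a reaction energy alone, both as sizes; in eight pairs out of ten the change is 0.6 kcal/mol or less; 99 pairs can be ranked at B3LYP-D3(BJ)/def2-SVP, and at B3LYP-D3(BJ)/def2-TZVP the ranking is unchanged in 85, reversed in none and lost, as too close, in 14; that count includes this pair.

On a further pair from this class, take the difference as it stands at B3LYP-D3(BJ)/def2-SVP and use that value at B3LYP-D3(BJ)/def2-TZVP: eight pairs out of ten stay within 0.6 kcal/mol; the lower member stays the lower in 85 of 99 pairs that can be ranked; single reaction energies are shifted at least twice as much, 5.7 kcal/mol against 0.3 kcal/mol in the median; what is measured is the change of level, not the error of either level.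

Carried over unchanged, this pair's difference would be off by 0.5 kcal/mol, within the 0.6 kcal/mol allowed; the 2-pyridyl member stays the lower member, at B3LYP-D3(BJ)/def2-SVP and at B3LYP-D3(BJ)/def2-TZVP.

How often such an estimate holds was counted on some computed cases of the class; for further cases it may hold less often.

On the same geometries the more reliable ωB97M-V/def2-TZVP gives reaction energies of -96.7 kcal/mol for the 4-fluorophenyl member and -100.1 kcal/mol for the 2-pyridyl member.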